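In the reactant `C[C:1](=[O:5])[SiH2:4]c1ccc(F)cc1`, the carbonyl carbon C1 bears a methyl group and the silicon atom Si4, and its double bond goes to O5. Si4 bears two hydrogens and a phenyl ring with fluorine para to silicon. The product is drawn as `C[C:1][O:5][SiH2:4]c1ccc(F)cc1`. As drawn, from left to right, this step is a 1,2-shift of silicon from carbon to oxygen in an acylsilane.

The three reacting atoms are C1, O5 and Si4. In the reactant O5 is terminal, with C1 as its one neighbour. Si4 and O5 share C1 as a common neighbour, and no bond joins them. C1 has three neighbours: the methyl carbon, O5 and Si4. Si4 has four: C1, the two hydrogens and the ring carbon. Neither side carries a formal charge, and each side is one molecule made of the same atoms, so the two structures are isomers. Three bonds change between the labelled atoms. The Si4-C1 bond breaks. The Si4-O5 bond forms. C1-O5 drops to a single bond. The methyl group stays on C1, and the two hydrogens and the fluorinated ring stay on Si4; no bond of the ring, none to fluorine and none in the methyl group changes. New in the product is the oxygen bridge: O5 now bears two single bonds, to C1 and to Si4. Si4 has O5 in the place of C1, and C1 now bears two neighbours, the methyl carbon and O5, and no hydrogen: a carbene carbon as drawn.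

Counted from the reactant at its lowest located minimum: electronic energies, gas phase, geometries from B3LYP-D3(BJ)/def2-SVP throughout. -0.2 kcal/mol: by so much this step's barrier moves from M06-2X/def2-TZVP, 27.3 kcal/mol, to ωB97M-V/def2-TZVP, 27.1 kcal/mol. That move has a median of -0.2 kcal/mol in its class (43 steps computed alike) and runs from -0.5 kcal/mol to 0.0 kcal/mol in eight of ten: this step lies inside that span. The class's median move, -0.2 kcal/mol, is small: what counts on a next step of this class computed alike is the allowance: the barrier at M06-2X/def2-TZVP with the median added came within 0.3 kcal/mol of the barrier at ωB97M-V/def2-TZVP in eight of ten or more of these steps. For this step too the sum came within the allowance: 27.1 kcal/mol, 0.0 kcal/mol from its barrier at ωB97M-V/def2-TZVP; with nothing added the two barriers lie 0.2 kcal/mol apart; this step is itself among the 43 steps counted.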